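`C[SiH:5](C)[C@H:3]1[CH:7]=[CH:1][CH:4]=[C:2]1c1ccccc1`

Let us start with what sits on the board. We have a five-membered carbon ring, and the dimethylsilyl group sits on C3, the one saturated ring carbon. C2, a neighbour of C3, bears the phenyl group. C7, the other neighbour of C3, carries only hydrogen. We write the step as `C[SiH:5](C)[C@H:3]1[CH:7]=[CH:1][CH:4]=[C:2]1c1ccccc1>>C[SiH:5](C)[C@@H:7]1[CH:3]=[C:2](c2ccccc2)[CH:4]=[CH:1]1`.

As drawn, from left to right, this step is a [1,5]-sigmatropic shift of a silyl group around a cyclopentadiene ring.

Reading the two sides against each other, Si5-C7 forms and Si5-C3 breaks. C3-C2 and C1-C4 rise to double bonds, while C7-C1 and C4-C2 drop to single bonds.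

How high should this climb be? The forecaster reasoned that silicon, with its long and polarizable bonds, could bridge two ring carbons at low cost. The forecaster judged that this intrinsic cost of the silyl shift would set most of the barrier. It expected the contact between the silyl and phenyl groups to trim that barrier a little. The product should ease that contact, the silyl group having moved to C7, between two ring carbons that carry only hydrogen. The forecaster thought that the phenyl group would conjugate less well at its new position. It reasoned that the relief at silicon would narrowly outweigh this loss, so the product should lie below the reactant.

Before we write any energy, we fix our terms: the level is ωB97M-V/def2-TZVP//B3LYP-D3(BJ)/def2-SVP in the gas phase and the energies are given in electronic energy, unless something else is named; a barrier is counted from the reactant at its lowest located minimum. For the step on our board, the calculation gives a barrier of 13.2 kcal/mol in electronic energy above the reactant at its lowest located minimum at ωB97M-V/def2-TZVP//B3LYP-D3(BJ)/def2-SVP in the gas phase. The blind forecast of 13.0 kcal/mol for the barrier in electronic energy above the reactant at its lowest located minimum at ωB97M-V/def2-TZVP//B3LYP-D3(BJ)/def2-SVP in the gas phase came out 0.2 kcal/mol too low, which counts as a hit.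

Now we keep the geometries and change the level: the barrier in electronic energy above the reactant at its lowest located minimum in the gas phase, always with the saddle point and the minima on both sides as optimised at B3LYP-D3(BJ)/def2-SVP, comes to 15.1 kcal/mol at B3LYP-D3(BJ)/def2-SVP, 15.0 kcal/mol at ωB97X-D/def2-SVP, 14.5 kcal/mol at ωB97X-D/def2-TZVP and 13.2 kcal/mol at ωB97M-V/def2-TZVP. Looking along that row, in electronic energy in the gas phase, the change from B3LYP-D3(BJ)/def2-SVP to ωB97X-D/def2-SVP//B3LYP-D3(BJ)/def2-SVP moves the barrier, counted from the reactant at its lowest located minimum, by 0.1 kcal/mol, which counts as about the same. Likewise, in electronic energy in the gas phase, the change from B3LYP-D3(BJ)/def2-SVP to ωB97X-D/def2-TZVP//B3LYP-D3(BJ)/def2-SVP moves the barrier, counted from the reactant at its lowest located minimum, by 0.6 kcal/mol, which counts as about the same.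

We turn last to the continuum models, and going from the gas phase to a conductor-like polarizable continuum model of acetonitrile at B3LYP-D3(BJ)/def2-SVP, in electronic energy, moves the barrier, counted from the reactant at its lowest located minimum, by 0.5 kcal/mol, which counts as about the same. Then going from the gas phase to the SMD (solvation model based on density) continuum model of acetonitrile at B3LYP-D3(BJ)/def2-SVP, in electronic energy, moves the barrier, counted from the reactant at its lowest located minimum, by 0.6 kcal/mol, which counts as about the same. On the next line of the board, going from the gas phase to a conductor-like polarizable continuum model of toluene at B3LYP-D3(BJ)/def2-SVP, in electronic energy, moves the barrier, counted from the reactant at its lowest located minimum, by 0.3 kcal/mol, which counts as about the same. In the same way, going from the gas phase to the SMD (solvation model based on density) continuum model of toluene at B3LYP-D3(BJ)/def2-SVP, in electronic energy, moves the barrier, counted from the reactant at its lowest located minimum, by 0.3 kcal/mol, which counts as about the same.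

Where does the step lead? The path closes on a reaction energy of 0.9 kcal/mol in electronic energy between the minima at the two ends of the path at ωB97M-V/def2-TZVP//B3LYP-D3(BJ)/def2-SVP in the gas phase. The geometry's own level gives a reaction energy of 1.9 kcal/mol in electronic energy between the minima at the two ends of the path at B3LYP-D3(BJ)/def2-SVP in the gas phase. We also write down a reaction energy of 1.3 kcal/mol in electronic energy between the separate, relaxed molecules of the two sides at ωB97M-V/def2-TZVP//B3LYP-D3(BJ)/def2-SVP in the gas phase. The blind forecast of -1.0 kcal/mol for the reaction energy in electronic energy between the separate, relaxed molecules of the two sides at ωB97M-V/def2-TZVP//B3LYP-D3(BJ)/def2-SVP in the gas phase came out 2.3 kcal/mol too low.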